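On the board we have `CC(=O)OC[CH:1](COC(C)=O)[S:8][S@@:5](C)=[O:7]>>CC(=O)OC[C:1](COC(C)=O)=[S:8].C[S:5][OH:7]`, and we begin with what sits around the reacting atoms. C1 carries the hydrogen H1, the sulfur S8 and two acetoxymethyl arms. S8 is joined to S5, and S5 carries a methyl group and the oxygen O7.

The step drawn here, read from left to right, is a syn elimination of a thiosulfinate over five centres, giving a thiocarbonyl compound and a sulfenic acid.

Reading the two sides against each other, we see that H1-O7 forms, H1-C1 and S8-S5 break, C1-S8 rises to a double bond and S5-O7 drops to a single bond. At the transition state, C1, S8, S5, O7 and H1 make up a ring of five atoms.

What should this cost us? From the structures one would expect the weak S8-S5 bond and the basic oxygen O7 to help. The long bonds in the ring should let H1 reach O7 with ease. The forecaster argued that the H1-C1 bond was strong, and mistook it for unactivated, though the bond is α to the sulfur S8. It reasoned that the developing carbon-sulfur pi bond was weak and would give the transition state poor stabilization. The forecaster judged that the effects of the two arms would roughly cancel.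

For the overall balance, the forecaster weighed the strong H1-C1 bond and the weak S8-S5 bond against the strong H1-O7 bond and the weak carbon-sulfur pi bond. It reasoned that the exchange would be unfavourable. It argued that the new pi bond could not make up for the bond lost at H1, and that the sulfenic acid would be a fragile species.

Now we need figures on the board. The setting, unless another is named: electronic energy, ωB97M-V/def2-TZVP//B3LYP-D3(BJ)/def2-SVP, the gas phase, with a barrier measured from the reactant at its lowest located minimum.

For the climb to the saddle point, the calculation finds a barrier of 25.0 kcal/mol at ωB97M-V/def2-TZVP//B3LYP-D3(BJ)/def2-SVP in the gas phase, in electronic energy, above the reactant at its lowest located minimum. The blind forecast of 31.0 kcal/mol for the barrier in electronic energy above the reactant at its lowest located minimum at ωB97M-V/def2-TZVP//B3LYP-D3(BJ)/def2-SVP in the gas phase was 6.0 kcal/mol too high.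

From where do we count? The end of the path offers a second starting point, and there we write down a barrier of 25.8 kcal/mol at ωB97M-V/def2-TZVP//B3LYP-D3(BJ)/def2-SVP in the gas phase, in electronic energy, above the minimum at the reactant end of the path.

Let us keep the structures and change the level. Level after level on the same structures (the saddle point and the minima on both sides, from B3LYP-D3(BJ)/def2-SVP), the barrier in electronic energy above the reactant at its lowest located minimum in the gas phase reads 15.0 kcal/mol at B3LYP-D3(BJ)/def2-SVP, 23.3 kcal/mol at M06-2X/def2-TZVP, 25.1 kcal/mol at ωB97X-D/def2-TZVP and 25.0 kcal/mol at ωB97M-V/def2-TZVP. We can put each of two of these against the starting level. Going from B3LYP-D3(BJ)/def2-SVP to M06-2X/def2-TZVP//B3LYP-D3(BJ)/def2-SVP, in electronic energy in the gas phase, raises the barrier, counted from the reactant at its lowest located minimum, by 8.3 kcal/mol. Going from B3LYP-D3(BJ)/def2-SVP to ωB97X-D/def2-TZVP//B3LYP-D3(BJ)/def2-SVP, in electronic energy in the gas phase, raises the barrier, counted from the reactant at its lowest located minimum, by 10.1 kcal/mol.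

One last variation remains for us to write up. At B3LYP-D3(BJ)/def2-SVP, in electronic energy, a conductor-like polarizable continuum model of acetonitrile in place of the gas phase moves the barrier, counted from the reactant at its lowest located minimum, by 0.7 kcal/mol: the two values count as about the same. At B3LYP-D3(BJ)/def2-SVP, in electronic energy, the SMD (solvation model based on density) continuum model of acetonitrile in place of the gas phase moves the barrier, counted from the reactant at its lowest located minimum, by 0.4 kcal/mol: the two values count as about the same. A second pair goes up beside these two. At B3LYP-D3(BJ)/def2-SVP, in electronic energy, a conductor-like polarizable continuum model of toluene in place of the gas phase moves the barrier, counted from the reactant at its lowest located minimum, by 0.3 kcal/mol: the two values count as about the same. At B3LYP-D3(BJ)/def2-SVP, in electronic energy, the SMD (solvation model based on density) continuum model of toluene in place of the gas phase moves the barrier, counted from the reactant at its lowest located minimum, by 0.0 kcal/mol: the two values count as about the same.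

That leaves the question of where the step leads. The path ends with a 17.9 kcal/mol reaction energy at ωB97M-V/def2-TZVP//B3LYP-D3(BJ)/def2-SVP in the gas phase, in electronic energy, between the minima at the two ends of the path. The board also carries a 5.4 kcal/mol reaction energy at B3LYP-D3(BJ)/def2-SVP in the gas phase, in electronic energy, between the minima at the two ends of the path. The two sides then stand at a 19.6 kcal/mol reaction energy at ωB97M-V/def2-TZVP//B3LYP-D3(BJ)/def2-SVP in the gas phase, in electronic energy, between the separate, relaxed molecules of the two sides. The blind forecast of 12.0 kcal/mol for the reaction energy in electronic energy between the separate, relaxed molecules of the two sides at ωB97M-V/def2-TZVP//B3LYP-D3(BJ)/def2-SVP in the gas phase was 7.6 kcal/mol too low.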